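In `O=[N+]([O-])/[CH:9]=[CH:3]/[CH:6]=[CH2:2].C[C:1](C)=[CH:7]C(=O)C(F)(F)F>>C[C:1]1(C)[C@@H:9]([N+](=O)[O-])[CH:3]=[CH:6][CH2:2][C@@H:7]1C(=O)C(F)(F)F`, a nitro group sits on C9, at one end of a chain of four carbons, and the other end, C2, carries two hydrogens. In the other molecule, two methyl groups sit on C1 and a trifluoroacetyl group sits on C7. Partner A is `[CH2:2]=[CH:6]/[CH:3]=[CH:9]/[N+](=O)[O-]`, which bears C2, C3, C6 and C9, and partner B is `C[C:1](C)=[CH:7]C(=O)C(F)(F)F`, which bears C1 and C7. The step drawn here, read from left to right, is a Diels-Alder reaction. As drawn, C2-C7 and C9-C1 form, so two new bonds join the partners and a ring closes. The ring of the product holds six carbons. C2-C6, C3-C9 and C7-C1 each drop to a single bond, and C6-C3 rises to a double bond. The new bond C2-C7 joins a carbon with two hydrogens to the carbon with the trifluoroacetyl group; the new bond C9-C1 joins the carbon with the nitro group to the carbon with the two methyl groups. Does one of these bonds run ahead of the other at the saddle point, or do both advance in the same motion? Where between reactants and product does that point lie? Which partner gives electrons to the other, what does it cost to bend each partner into shape, and how high is the barrier?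

The saddle point, of exo shape, has its reacting atoms in a ring of six atoms and shows a single imaginary frequency of 450i cm-1. The optimised structure has C2-C7 at 2.23 Å and C9-C1 at 2.28 Å at the transition state. The path ends with C2-C7 at 1.55 Å at the product end of the path and C9-C1 at 1.58 Å. For the progress of each bond, by bond order is meant the Wiberg bond order in the IAO basis, by charge the IAO charge, at B3LYP-D3(BJ)/def2-SVP. The structure has C2-C7 with a bond order of 0.37 at the transition state and C9-C1 with a bond order of 0.33. C2-C7 has covered 38% of the way to its product bond order, and C9-C1 has covered 35% of the way to its product bond order. C2-C7 and C9-C1 are about equally far along at the transition state, and along the path C2-C7 and C9-C1 change together. The path runs in one stage, with a synchronicity of 0.96 at the transition state. The three drawn double bonds appear as C2-C6 with a bond order of 1.46 at the transition state, C3-C9 with a bond order of 1.41 and C7-C1 with a bond order of 1.35. The drawn single bond of partner A appears as C6-C3 with a bond order of 1.42. Where, then, does the saddle point lie? On average the two forming bonds stand at 36% of their change in bond order, and this is an early transition state.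

Next comes the question of the electrons. Among the frontier orbitals, the gap from the HOMO of partner B to the LUMO of partner A at B3LYP-D3(BJ)/def2-SVP, 4.6 eV, is smaller than the gap from the HOMO of partner A to the LUMO of partner B at B3LYP-D3(BJ)/def2-SVP, 5.3 eV. At the saddle point, partner A carries a net charge of -0.02 e on partner A at the transition state, and partner B carries a net charge of 0.02 e on partner B at the transition state.

Now the energy. Here the level is ωB97M-V/def2-TZVP//B3LYP-D3(BJ)/def2-SVP in the gas phase, energies are told in free energy (harmonic, 1 M) and a barrier is measured from the separated molecules, save where something else is named. The climb comes out as a barrier of 34.9 kcal/mol above the separated molecules, in free energy (harmonic, 1 M) at ωB97M-V/def2-TZVP//B3LYP-D3(BJ)/def2-SVP in the gas phase. What does it cost to bend each partner into shape? The electronic distortion energy of partner A at B3LYP-D3(BJ)/def2-SVP in the gas phase, 20.8 kcal/mol, is larger than that of partner B, 14.5 kcal/mol. The 20.8 kcal/mol of electronic energy to distort partner A, the 14.5 kcal/mol of electronic energy to distort partner B and the electronic interaction energy of -23.2 kcal/mol between them add up to the barrier of 12.1 kcal/mol in electronic energy above the separated molecules at B3LYP-D3(BJ)/def2-SVP in the gas phase. The step closes with a -22.1 kcal/mol reaction energy between the separate, relaxed molecules of the two sides, in free energy (harmonic, 1 M) at ωB97M-V/def2-TZVP//B3LYP-D3(BJ)/def2-SVP in the gas phase.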